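In the reaction `[CH3:8][OH:1].C/[N:5]=[CH:6]/C1OCCO1>>[CH2:8]=[O:1].C[NH:5][CH2:6]C1OCCO1` a methyl group sits on N5, a five-membered dioxolane ring sits on C6, and C8 carries nothing but hydrogens besides O1. The step drawn here, read from left to right, is an uncatalysed transfer of two hydrogens from an alcohol to an imine. The alcohol `[CH3:8][OH:1]` is methanol: C8 bears three hydrogens, H8 among them, and O1 bears H1. The imine `C/[N:5]=[CH:6]/C1OCCO1` has its double bond between C6 and N5. N5 bears the methyl group and no hydrogen. C6 bears one hydrogen and is joined to the ring carbon that lies between the two ring oxygens, a carbon with two oxygens and one hydrogen of its own. The two remaining ring atoms are methylene carbons that link the two oxygens. All four species as drawn are neutral, and no bond of the ring stands among those that change. Two bonds form and two break. H8 passes from carbon to carbon: H8-C8 breaks and H8-C6 forms. H1 passes from oxygen to nitrogen: O1-H1 breaks and H1-N5 forms. Between the atoms that stay in place, C8-O1 rises to a double bond and C6-N5 drops to a single bond. The products are formaldehyde `[CH2:8]=[O:1]`, in which C8 bears two hydrogens and O1 none, and the secondary amine `C[NH:5][CH2:6]C1OCCO1`, in which N5 now bears the former H1 beside its methyl group and C6 has become a methylene carbon that bears the former H8.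
Counted from the separated molecules: electronic energies, gas phase, geometries from B3LYP-D3(BJ)/def2-SVP throughout. From B3LYP-D3(BJ)/def2-SVP to ωB97M-V/def2-TZVP this step's barrier goes from 17.7 kcal/mol to 29.7 kcal/mol: by +12.0 kcal/mol. Among the 31 steps of its class computed alike the median move is +11.0 kcal/mol; between +10.3 kcal/mol and +12.4 kcal/mol lie eight of ten: this step lies inside that span. For a next step of this class computed alike: add the class's median to the barrier at B3LYP-D3(BJ)/def2-SVP and allow for 1.4 kcal/mol: so near the sum came to the barrier at ωB97M-V/def2-TZVP in eight of ten or more of these steps. Tried on this step: 28.7 kcal/mol expected, 29.7 kcal/mol found at ωB97M-V/def2-TZVP: off by 1.0 kcal/mol, inside the allowance.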